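`FC(F)(F)/[CH:7]=[CH:3]/[O:4][CH2:8][C:6]#[CH:2]>>FC(F)(F)[C@H:7]([CH:2]=[C:6]=[CH2:8])[CH:3]=[O:4]`

`c1ccc(O/[CH:7]=[CH:3]/[O:4][CH2:8][C:6]#[CH:2])cc1>>c1ccc(O[C@@H:7]([CH:2]=[C:6]=[CH2:8])[CH:3]=[O:4])cc1`

The two reactions shown share their class: either one, taken from left to right as drawn, is a propargyl Claisen-type [3,3]-sigmatropic rearrangement to an allene.

Common to both reactions: one reactant on the left, one product on the right, and the labels C2, C3, C6, C7, C8 and O4 mark the same positions in each. Left-hand side, for the trifluoromethyl member and the phenoxy member alike: an open chain in which O4 joins C3, one end of the C7-C3 double bond, to the methylene carbon C8. C8 carries the alkyne C6-C2, and the alkyne end C2 bears a hydrogen. Right-hand side: an aldehyde at C3-O4, an allene running through C2, C6 and C8, and C7 as a saturated carbon bonded to C3, C2, one hydrogen and the varied group. The C7-C2 bond is new on the right, and the O4-C8 bond is gone. C3-O4 rises to a double bond, C7-C3 drops to a single bond, and C8-C6 rises to a double bond. C6-C2, triple on the left, is a double bond on the right. The one group changed is the trifluoromethyl group in one member and the phenoxy group in the other, attached through its carbon and its oxygen respectively. On each side it stands on C7, directly on an atom whose bonds change.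

A difference of 1.0 kcal/mol or less is too close to call; above that, the lower reaction energy is the more negative or less positive one; right-hand side less left-hand side, taken between the reactant and the product, each at its lowest located minimum: that is either member's reaction energy; the structures of reactants and products were optimised once, at B3LYP-D3(BJ)/def2-SVP, and both levels use them; the four reaction energies are electronic energies, computed for the gas phase.

For the reaction energy at B3LYP-D3(BJ)/def2-SVP the calculation returns -20.8 kcal/mol for the trifluoromethyl member and -25.3 kcal/mol for the phenoxy member; the difference comes to 4.5 kcal/mol, and the lower value belongs to the phenoxy member.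

At ωB97M-V/def2-TZVP, -19.3 kcal/mol is computed as the reaction energy of the trifluoromethyl member, -24.5 kcal/mol as that of the phenoxy member, so that the phenoxy member lies 5.2 kcal/mol lower.

Run the phenoxy member's reaction forwards and the trifluoromethyl member's backwards, on paper: the energy of that exchange is the phenoxy member's reaction energy less the trifluoromethyl member's.

From B3LYP-D3(BJ)/def2-SVP to ωB97M-V/def2-TZVP, +1.5 kcal/mol is the shift of the trifluoromethyl member's reaction energy and +0.8 kcal/mol that of the phenoxy member's: the difference goes from -4.5 kcal/mol to -5.2 kcal/mol, a change of 0.7 kcal/mol.

From 54 reactions of this class 79 pairs were formed and counted: by size, reaction energies shift by 0.8 kcal/mol in the median and differences change by 0.7 kcal/mol; eight in ten differences change by no more than 1.4 kcal/mol; of 69 pairs with a lower member at B3LYP-D3(BJ)/def2-SVP, that member is still the lower at ωB97M-V/def2-TZVP in 65, the other one in none, and the call is too close in 4; that count includes this pair.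

If the pair is a new one of this class, carry the difference at B3LYP-D3(BJ)/def2-SVP over unchanged; eight times out of ten the difference at ωB97M-V/def2-TZVP lies within 1.4 kcal/mol of that; of the 69 ranked pairs the ranking survives in 65; single reaction energies are shifted more, but less than twice as much: 0.8 kcal/mol against 0.7 kcal/mol in the median; whether either level is right in itself, these counts do not say.

Held against that rule, this pair's difference changes by 0.7 kcal/mol, within the rule's 1.4 kcal/mol; and the phenoxy member keeps the lower reaction energy from B3LYP-D3(BJ)/def2-SVP to ωB97M-V/def2-TZVP.

How often such an estimate holds was counted on some computed cases of the class; for further cases it may hold less often.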